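In `C=C[CH:5](C)[C-:2]=[NH2+:4]` the carbon C5 carries four things: a vinyl group, a methyl group, the hydrogen H5 and the carbon C2. C2 is drawn with a negative formal charge and a double bond to N4, which bears two hydrogens and a positive formal charge. C2 has no hydrogen of its own.

What has to happen to reach `C=C/[C:5](C)=[CH:2]/[NH2:4]`? H5 moves from C5 to its neighbour C2. The bond C5-H5 breaks and the bond C2-H5 forms. In the drawn product C5-C2 rises to a double bond and N4-C2 drops to a single bond, so both formal charges are gone and the new double bond stands next to the vinyl group.

Which atoms take part at the saddle point? H5 passes between two carbons that are bonded to each other, so there the reacting atoms C5, H5 and C2 form a ring of three atoms. The saddle point and the minima on both sides of it were optimised at B3LYP-D3(BJ)/def2-SVP in the gas phase; each other level is a single point on those structures.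

How high is the climb, and how much does the number move when the level is changed? A convention comes before any energy: energies are given in electronic energy at B3LYP-D3(BJ)/def2-SVP in the gas phase, unless something else is named, and a barrier is counted from the minimum at the reactant end of the path.

What does each level give for the barrier? According to the calculation, keeping the structures of the saddle point and of the minima on both sides as B3LYP-D3(BJ)/def2-SVP gave them, the barrier in electronic energy above the minimum at the reactant end of the path in the gas phase is 22.6 kcal/mol at B3LYP-D3(BJ)/def2-SVP, 22.2 kcal/mol at B3LYP/def2-SVP and 23.4 kcal/mol at M06-2X/def2-TZVP.

What about the energy between the two ends of the path? At the geometry's own level the calculation gives a reaction energy of -40.9 kcal/mol in electronic energy between the minima at the two ends of the path at B3LYP-D3(BJ)/def2-SVP in the gas phase. With the dispersion term left off it gives a reaction energy of -41.0 kcal/mol in electronic energy between the minima at the two ends of the path at B3LYP/def2-SVP//B3LYP-D3(BJ)/def2-SVP in the gas phase. The third level yields a reaction energy of -38.8 kcal/mol in electronic energy between the minima at the two ends of the path at M06-2X/def2-TZVP//B3LYP-D3(BJ)/def2-SVP in the gas phase.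

How do the barriers stand against that of the geometry's own level? For the level next to it in name, going from B3LYP-D3(BJ)/def2-SVP to B3LYP/def2-SVP//B3LYP-D3(BJ)/def2-SVP, in electronic energy in the gas phase, moves the barrier, counted from the minimum at the reactant end of the path, by 0.4 kcal/mol, which counts as about the same. For the remaining one, going from B3LYP-D3(BJ)/def2-SVP to M06-2X/def2-TZVP//B3LYP-D3(BJ)/def2-SVP, in electronic energy in the gas phase, moves the barrier, counted from the minimum at the reactant end of the path, by 0.8 kcal/mol, which counts as about the same.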